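The groups on and next to the reacting atoms can be read off the drawing: `O=c1o[c:4](C(F)(F)F)[cH:1][cH:5][cH:9]1.C[C:8]#[CH:6]>>C[C:8]1=[CH:6][C@:4]2(C(F)(F)F)OC(=O)[C@H:9]1[CH:5]=[CH:1]2`. As drawn, from left to right, this step is a Diels-Alder reaction of a 2-pyrone with an alkyne. In the pyrone `O=c1[cH:9][cH:5][cH:1][c:4](C(F)(F)F)o1`, C4 carries the trifluoromethyl group and is bonded to the ring oxygen, and C9 carries one hydrogen and is bonded to the carbonyl carbon. C1 and C5, each with one hydrogen, link C4 to C9 along the other side of the ring. In the alkyne `[CH:6]#[C:8]C`, C8 carries the methyl group and C6 carries the terminal hydrogen. The new bonds are C9-C8 and C4-C6. In the product `C[C:8]1=[CH:6][C@@:4]2(C(F)(F)F)[CH:1]=[CH:5][C@@H:9]1C(=O)O2`, C4 and C9 are bridgeheads of a bicycle, linked by three two-atom bridges: the ring oxygen with the carbonyl carbon, C1 with C5, and C6 with C8. The product has C1-C5 drawn as a double bond, C1-C4 and C9-C5 as single bonds, and C8-C6, a triple bond in the alkyne, as a double bond. Every barrier is taken from the separated molecules; the level is B3LYP-D3(BJ)/def2-SVP throughout, and the kind of energy is electronic; nothing was optimised in a solvent model: the gas-phase geometries are kept, and the energy in such a model is computed on them as they are. This step's barrier is 18.1 kcal/mol in the gas phase and 19.5 kcal/mol in a conductor-like polarizable continuum model of acetonitrile, and the shift is +1.4 kcal/mol. Across the 389 steps counted in this class, this change of medium moves the barrier by +1.3 kcal/mol in the median; +0.4 kcal/mol to +2.2 kcal/mol covers eight of ten steps; this step belongs to those counted and lies within that span. As for a further step of this class, add 1.3 kcal/mol to the value in the gas phase, and the result estimates that step's barrier in the conductor-like model of acetonitrile; the margin on that is 0.9 kcal/mol, the farthest that the span runs from its median; the margin is on the shift alone, not on how true the continuum model is; at 0.9 kcal/mol the margin is over half of the median's 1.3 kcal/mol: the rule says which way the barrier shifts rather than how far. Carried out on this step, the rule gives 18.1 kcal/mol plus 1.3 kcal/mol, that is 19.4 kcal/mol, and the calculation in the conductor-like model of acetonitrile has 19.5 kcal/mol, and that leaves 0.1 kcal/mol, inside the margin; without the 1.3 kcal/mol of the rule the gap is 1.4 kcal/mol.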